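Look at the reaction as drawn, `C/[N:7]=[C:4](\C(F)(F)F)[O:9][c:3]1cccc(Br)c1>>C[N:7]([C:4](C(F)(F)F)=[O:9])[c:3]1cccc(Br)c1`: you have one bond to make, C3-N7, and one to break, C3-O9. What does that do to the molecule? C3 is the ring carbon, and the bromine stands meta to it on the ring. On the left, C3 is bonded to O9, and O9 is joined to C4, which carries the trifluoromethyl group and a double bond to N7, the nitrogen with the methyl group. On the right, the ring is bonded to N7, so N7 holds three carbons: the methyl carbon, C3 and C4. Does anything else change in the drawing? Yes: O9-C4 rises to a double bond, and C4-N7 drops to a single bond.

As drawn, from left to right, this step is a Chapman rearrangement.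

The structures take you that far. What do they leave open? How high is the saddle point between the two ends? How much energy separates the ends? And how far do those numbers differ from one level of theory to another?

The saddle point and the minima on both sides were optimised at B3LYP-D3(BJ)/def2-SVP in the gas phase. Every other level you meet here is a single point on those structures. Unless something else is named, an energy here is an electronic energy at B3LYP-D3(BJ)/def2-SVP in the gas phase and a barrier is counted from the reactant at its lowest located minimum.

How high is the saddle point, then? The calculation gives a 43.4 kcal/mol barrier in electronic energy above the reactant at its lowest located minimum at B3LYP-D3(BJ)/def2-SVP in the gas phase. For the step as a whole it puts a reaction energy that comes to -21.1 kcal/mol in electronic energy between the reactant and the product, each at its lowest located minimum at B3LYP-D3(BJ)/def2-SVP in the gas phase.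

Now take M06-2X/6-31G(d). The saddle point comes out with a 48.1 kcal/mol barrier in electronic energy above the reactant at its lowest located minimum at M06-2X/6-31G(d)//B3LYP-D3(BJ)/def2-SVP in the gas phase. For the whole step you get a reaction energy that comes to -18.9 kcal/mol in electronic energy between the reactant and the product, each at its lowest located minimum at M06-2X/6-31G(d)//B3LYP-D3(BJ)/def2-SVP in the gas phase. How large is the shift? With B3LYP-D3(BJ)/def2-SVP as the reference, M06-2X/6-31G(d)//B3LYP-D3(BJ)/def2-SVP gives a barrier, counted from the reactant at its lowest located minimum, that is 4.7 kcal/mol higher, in electronic energy in the gas phase.

Then take ωB97M-V/def2-TZVP, again a single point on those structures. What stands at the saddle point? You find a 43.0 kcal/mol barrier in electronic energy above the reactant at its lowest located minimum at ωB97M-V/def2-TZVP//B3LYP-D3(BJ)/def2-SVP in the gas phase. The step as a whole has a reaction energy that comes to -21.0 kcal/mol in electronic energy between the reactant and the product, each at its lowest located minimum at ωB97M-V/def2-TZVP//B3LYP-D3(BJ)/def2-SVP in the gas phase. And the shift this time? With B3LYP-D3(BJ)/def2-SVP as the reference, ωB97M-V/def2-TZVP//B3LYP-D3(BJ)/def2-SVP moves the barrier, counted from the reactant at its lowest located minimum, by no more than 0.4 kcal/mol, in electronic energy in the gas phase: the two values count as about the same.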